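Which bonds form and which break in `NC(O)[N:4]=[C:10]=O.[CH4:12]>>NC(O)[NH:4][C:10](=O)[CH3:12]`, the first reaction of this discussion? Two bonds form and one breaks. C12-C10 forms between the carbon of methane and the middle carbon of an isocyanate group, and N4-H12 forms between the nitrogen of that group and a hydrogen of methane. C12-H12 breaks, the bond that held this hydrogen on methane. N4-C10 drops to a single bond. The partner of methane has one saturated carbon that bears an amino group, a hydroxyl group, a hydrogen and N4. N4 is doubly bound to C10, and C10 is doubly bound to an oxygen. Both the amino group and the hydroxyl group stand unchanged in the product, on the same carbon. Read across the arrow, C10 keeps its oxygen and carries the methyl group built from C12, and N4 carries the former H12. What stands at the end that was absent at the start is an amide group: the carbonyl carbon C10 is joined to N4 and to a methyl group, with the former H12 on N4. In the computed saddle point the reacting atoms N4, C10, C12 and H12 form a ring of four atoms.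

And what changes in `CC(C)=[CH:6][NH:11]C.O=[C:8]=[O:3]>>CC(C)=[CH:6][O:3][C:8](=O)[NH:11]C`, the second reaction? Again two bonds form and one breaks. C8-N11 forms between the nitrogen of an enamine and the carbon of carbon dioxide, and C6-O3 forms between the alkene carbon on that nitrogen and one oxygen of carbon dioxide. N11-C6 breaks, the bond that joined the nitrogen to its alkene carbon. C8-O3 drops to a single bond. In the enamine, N11 bears a methyl group and a hydrogen, and C6 bears a hydrogen and is doubly bound to a carbon with two methyl groups. All of these stand unchanged in the product: the methyl group and the hydrogen stay on N11, and the double bond with its two methyl groups stays on C6. Carbon dioxide brings C8 with its two oxygens, O3 and one that stays doubly bound. What stands at the end is a carbamate group: C8 is a carbonyl carbon joined to N11 and to O3, and O3 carries the alkene unit through C6. The alkene unit has thus moved from N11 to O3. In the computed saddle point the reacting atoms C8, N11, C6 and O3 form a ring of four atoms.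

Read side by side, the two drawings share a plan. In each, a single bond of one molecule is cut, and its two ends are placed across one double bond of a cumulated unit, which leaves a carbonyl carbon at the middle of that unit. No molecule in either drawing holds a ring, and none carries a formal charge. The cut bond runs from carbon to hydrogen in the first reaction and from nitrogen to carbon in the second reaction. The double bond that opens joins nitrogen to carbon in the first reaction and carbon to oxygen in the second reaction. Much else differs as well. The first reaction has a saturated carbon with amino and hydroxyl groups beside the reacting atoms, the second reaction an alkene with two methyl groups; the first ends in an amide group, the second in a carbamate group. The hydrogens sit in different places too: on methane, the amino group, the hydroxyl group and the saturated carbon in the first reaction, and on the methyl groups, the nitrogen and the alkene carbon in the second reaction. For the pairing itself, one or more of the bonds that form or break in the first reaction end at a hydrogen atom, in the second reaction none does; both start from two molecules and end as one; the two are paired because their electronic barriers lie within 5.0 kcal/mol, their heavy atoms within three, they share no molecule and are not of one class.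

All barriers here stand at ωB97M-V/def2-TZVP on geometries from B3LYP-D3(BJ)/def2-SVP in the gas phase; each barrier is counted from the separated molecules. A frequency calculation at B3LYP-D3(BJ)/def2-SVP gives the zero-point and thermal terms; the temperature is 298.15 K.

From electronic energy to free energy, the first reaction's barrier in kcal/mol reads 69.1 (electronic energy), 67.6 (zero-point energy added), 66.4 (enthalpy), 77.1 (free energy, harmonic, 1 atm), 75.2 (free energy, low modes after Grimme, 1 M). The second reaction's barrier in kcal/mol: electronic energy 64.1; with zero-point energy 64.6; enthalpy 63.8; free energy (harmonic, 1 atm) 75.2; free energy (low modes after Grimme, 1 M) 73.5.

From 1 atm to 1 M both free-energy barriers fall by 1.9 kcal/mol at 298.15 K (RT ln 24.46): in each reaction two molecules become one saddle point. The low modes' treatment after Grimme moves the first reaction's barrier by 0.0 and the second's by +0.2 kcal/mol in the last step, apart from the standard state.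

In electronic energy the first reaction's barrier is the higher by 5.0 kcal/mol, in free energy (low modes after Grimme, 1 M) by 1.7 kcal/mol: the gap has shrunk by 3.3 kcal/mol. Step by step, the first reaction's barrier less the second's changes by -2.0 with zero-point energy, by -0.4 on the way to enthalpy, by -0.7 on the way to free energy and by -0.2 kcal/mol in the last step; a plus raises the first reaction's barrier against the second's. No other step moves the gap as far as zero-point energy does; in 57 of every 100 pairs of this kind (a hydrogen at the changing bonds in one reaction alone; both from two molecules to one) chosen as this one is, computed alike, in which one step leads at all, the same step leads. Adding zero-point energy moves the first reaction's barrier by -1.5 and the second reaction's by +0.5 kcal/mol: the first reaction's step is the lower.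

The bond C12-H12 sits in methane, the partner that ends as the methyl group on C10. As drawn, the first reaction starts with eight bonds to hydrogen, the second with eleven. Above 2,500 cm-1 the first reaction has eight modes in the two separate molecules and seven at the saddle point, the second eleven and eleven; in both the first count equals the number of bonds to hydrogen atoms; the first reaction has one such mode fewer at its saddle point and one bond to hydrogen that breaks, C12-H12; the second reaction has none fewer and none that breaks. The modes above 2,500 cm-1 move the first reaction's barrier by -4.6 and the second's by +0.2 kcal/mol: the first reaction's part is the lower; all other modes together move the first's by +3.1 and the second's by +0.3 kcal/mol. As in 67 of 100 pairs of this kind, the reaction with a hydrogen among the atoms whose bonds form or break has the lower zero-point step; this share is counted over all pairs of the kind, and asks only which zero-point step is the lower. The modes above 2,500 cm-1 are the stretches of the bonds to hydrogen; in the first reaction the hydrogen whose bond breaks has no such stretch at the saddle point, and that stretch's zero-point energy comes off the barrier; all other modes together close again 2.8 kcal/mol of the gap of 4.8 kcal/mol that the modes above 2,500 cm-1 put between the two zero-point steps.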